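Here is today's problem. Two molecules combine into one: `CC(C)(C)[C:9]#[N:4].N=[CH2:3]>>[H]/N=[CH:3]\[N:4]=[CH:9]\C(C)(C)C`. How high is the barrier, and is the transition state early, central or late? Give the answer in the following convention. The saddle point and the energies are the RGD1 data set's: electronic energies at B3LYP-D3/TZVP in the gas phase, each side as the set optimised it, each molecule on its own. The set assigned the saddle point to this reaction with a trained classifier and reports no path followed from it at a DFT level. Bond orders (Wiberg, IAO basis) and IAO charges are ours, at B3LYP-D3(BJ)/def2-SVP on the set's geometries.

Begin with the drawings, as you always do. One reactant, `CC(C)(C)[C:9]#[N:4]`, carries a tert-butyl group on C9, and C9 is triply bonded to N4. The other reactant, `[CH2:3]=N`, has H3 bonded to C3. Now look at the product, `[H]/N=[CH:3]\[N:4]=[CH:9]\C(C)(C)C`. What has changed? The former H3 sits on C9 there, and C3 is bonded to N4. So the list writes itself: H3-C9 forms, C3-N4 forms, H3-C3 breaks, and C9-N4 drops to a double bond.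

What shape does the transition state take? Count the reacting atoms: H3, C3, N4 and C9 form a ring of four atoms.

How do the distances stand in that ring? The optimised saddle point has lengths of 1.33 Å for H3-C9 and 2.08 Å for C3-N4 and 1.51 Å for H3-C3 at the transition state.

How far has each changing bond come at the saddle point? In bond orders you find H3-C9 with a bond order of 0.49, C3-N4 with a bond order of 0.44 and H3-C3 with a bond order of 0.36. As shares of the whole change: H3-C9 stands at 54% of its change in bond order, C3-N4 stands at 40% of its change in bond order, and H3-C3 stands at 62% of its change in bond order. Of the two bonds at C3, which has come further? H3-C3 is further along than C3-N4 at the transition state.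

What does that say about the position of the saddle point? Over the set, the three forming and breaking bonds have made 52% of their change in bond order on average at the transition state, and the transition state is central.

Now the energies. How high is the climb? The calculation finds a 76.3 kcal/mol barrier above the separate reactants. And what lies on the other side? The product side comes with a reaction energy of -9.3 kcal/mol. For the way back you have an 85.7 kcal/mol reverse barrier above the product.

The answer: a barrier of 76.3 kcal/mol above the separate reactants at B3LYP-D3/TZVP; a central transition state.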